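What could the forecaster see, and what could it not? It could see the structures and the list of bonds that change, and it could see no number of the calculation. The step as drawn is `C/[CH:6]=[S+:2]/[O-:9].CC(C)(C)C(=O)[CH:8]=[CH2:3]>>CC(C)(C)C(=O)[C@@H:8]1[O:9][S:2][C@@H:6](C)[CH2:3]1`. The step drawn here, read from left to right, is a 1,3-dipolar cycloaddition of a sulfine (a thiocarbonyl oxide) to an alkene. Partner A is `C/[CH:6]=[S+:2]/[O-:9]`, which bears S2, C6 and O9, and partner B is `[CH2:3]=[CH:8]C(=O)C(C)(C)C`, which bears C3 and C8.

Start with what the drawing settles. In partner A, C6 carries the methyl group and is doubly bonded to S2, and S2 carries O9. S2 bears a formal positive charge and O9 a formal negative one. In partner B, C3 is the methylene end of the double bond, and C8 carries the carbonyl group with its tert-butyl group. In the product, S2, O9, C8, C3 and C6 make a ring of five atoms. Two bonds form, C6-C3 and O9-C8. The drawing leaves three questions open: how long those two bonds are at the transition state, where that transition state stands on the path, and how high the barrier is.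

The forecaster reasoned that the ketone would polarise the alkene and make C3 the electrophilic site. It reasoned that C6 would be the nucleophilic end of the sulfine. The forecaster expected C6 reaching toward C3 to be the main interaction, so C6-C3 should be the bond further advanced at the transition state. The forecaster reasoned that O9-C8 would stay long because electron demand should be weakest at the carbon next to the carbonyl. The forecaster concluded that the transition state would sit roughly midway in its development. The forecaster thought that a nucleophilic dipole carbon paired with an activated alkene would keep the barrier in check.

Is there a single saddle point to ask about at all? The calculation locates a transition state with a single imaginary frequency of 416i cm-1, and the path runs in one stage. Take the carbon-carbon contact now. The optimised structure has C6-C3 measuring 2.05 Å at the transition state. The forecast of 2.15 Å for C6-C3 came out 0.10 Å too long, which counts as a hit. And the contact to oxygen? Here the same structure has O9-C8 measuring 2.34 Å. The forecast of 2.55 Å for O9-C8 came out 0.21 Å too long. What do the finished bonds measure? The path closes with C6-C3 measuring 1.54 Å at the product end of the path and O9-C8 measuring 1.42 Å.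

Distances need a second measure beside them. By bond order is meant the Wiberg bond order in the IAO basis, by charge the IAO charge, at B3LYP-D3(BJ)/def2-SVP. The saddle point carries a bond order of 0.48 for C6-C3 at the transition state and a bond order of 0.25 for O9-C8. Three further bonds belong to the step, and the transition state shows a bond order of 1.26 for C6-S2, a bond order of 1.46 for C3-C8 and a bond order of 1.18 for S2-O9. Set against the whole change, C6-C3 has made 47% of its change in bond order, and O9-C8 has made 26% of its change in bond order. On average the two forming bonds stand at 37% of their change in bond order. The step has a synchronicity of 0.71 at the transition state. In the motion across the saddle point, C6-C3 makes up 82% of the stretching of the two forming bonds in the imaginary mode, and O9-C8 makes up 18% of the stretching of the two forming bonds in the imaginary mode. Where, then, does the transition state stand on the path? The blind forecast that the transition state would be central does not hold: the transition state is early.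

What do the separate partners offer in their frontier orbitals? Partner A has the HOMO of partner A at -6.7 eV at B3LYP-D3(BJ)/def2-SVP, and partner B has the LUMO of partner B at -1.7 eV at B3LYP-D3(BJ)/def2-SVP. Partner B also has the HOMO of partner B at -6.8 eV at B3LYP-D3(BJ)/def2-SVP, facing the LUMO of partner A at -2.0 eV at B3LYP-D3(BJ)/def2-SVP. The gap from the HOMO of partner A to the LUMO of partner B at B3LYP-D3(BJ)/def2-SVP, 5.1 eV, is larger than the gap from the HOMO of partner B to the LUMO of partner A at B3LYP-D3(BJ)/def2-SVP, 4.8 eV.

That leaves the energy, and a number there needs its convention stated. Here energies are given in electronic energy at ωB97M-V/def2-TZVP//B3LYP-D3(BJ)/def2-SVP in the gas phase, unless something else is named, and a barrier is counted from the complex of the two partners. The step as a whole comes with a -27.7 kcal/mol reaction energy in electronic energy between the minima at the two ends of the path at ωB97M-V/def2-TZVP//B3LYP-D3(BJ)/def2-SVP in the gas phase. How high is the climb on the way? The calculation gives a barrier of 21.3 kcal/mol in electronic energy above the complex of the two partners at ωB97M-V/def2-TZVP//B3LYP-D3(BJ)/def2-SVP in the gas phase. The blind forecast of 17.0 kcal/mol for the barrier in electronic energy above the complex of the two partners at ωB97M-V/def2-TZVP//B3LYP-D3(BJ)/def2-SVP in the gas phase came out 4.3 kcal/mol too low.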